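Let us begin with what we can read off the board. Here is the hydroxymethyl reaction as drawn: `CC/[CH:1]=[N+:6](\C)[CH2-:5].C[C:3]#[C:2]CO>>CC[C@H:1]1[N:6](C)[CH2:5][C:2](CO)=[C:3]1C`. In `[CH2-:5]/[N+:6](C)=[CH:1]/CC`, C1 carries an ethyl group, C5 is a methylene end with a formal negative charge, and N6 between them carries a methyl group and the formal positive charge. In the alkyne `C[C:3]#[C:2]CO`, C3 carries a methyl group and C2 carries the hydroxymethyl group. The second member changes that one group: its alkyne is `C[C:3]#[C:2]CC`, with an ethyl group on C2. Two bonds form, C1-C3 and C5-C2, the C1-N6 double bond drops to a single bond, and we get a ring of five atoms with a double bond between C2 and C3. We note that the varied group sits right on an atom that gains a bond.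

What would we look for from these structures alone? The forecaster pictured the ylide giving electrons to the alkyne. An ethyl group on C2 would make the alkyne a slightly poorer acceptor. A hydroxymethyl group should pull on the alkyne through its carbon-oxygen bond and turn C2 towards C5. Its hydroxyl might also find an electrostatic contact at the transition state that an ethyl group could not offer. The forecaster concluded that the hydroxymethyl member would have the lower barrier. The forecaster reasoned that the unactivated alkyne should keep the gap in check.

What follows is electronic energy at ωB97M-V/def2-TZVP on geometries from B3LYP-D3(BJ)/def2-SVP in the gas phase, with each barrier counted from the separated molecules, wherever nothing else is named. Take the direction of the effect: the blind forecast that the hydroxymethyl member would have the lower barrier holds: the barrier in electronic energy above the separated molecules at ωB97M-V/def2-TZVP//B3LYP-D3(BJ)/def2-SVP in the gas phase for the hydroxymethyl member, -2.2 kcal/mol, is lower than that for the ethyl member, 0.8 kcal/mol. In the calculation, the barrier in electronic energy above the separated molecules at ωB97M-V/def2-TZVP//B3LYP-D3(BJ)/def2-SVP in the gas phase of the hydroxymethyl member lies 3.0 kcal/mol below that of the ethyl member. As for the size of that gap, the blind forecast of 1.5 kcal/mol for the gap by which the hydroxymethyl member would lie below the other, both barriers taken in electronic energy above the separated molecules at ωB97M-V/def2-TZVP//B3LYP-D3(BJ)/def2-SVP in the gas phase, came out 1.5 kcal/mol too small, which counts as a hit.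

Now we draw the two transition states next to each other. The varied group stands on C2. The bond to ask about next is C5-C2, and we write C1-C3 beside it. For the hydroxymethyl alkyne, C5-C2 at the transition state of the hydroxymethyl member, 2.54 Å, is shorter than C1-C3, 2.60 Å. Turning to the ethyl alkyne, C5-C2 at the transition state of the ethyl member, 2.51 Å, is shorter than C1-C3, 2.58 Å.

Bond orders are Wiberg bond orders in the IAO basis, at B3LYP-D3(BJ)/def2-SVP. How evenly do the two new bonds come in? At the transition state of the hydroxymethyl member, C5-C2 and C1-C3 are about equally far along, and C5-C2 and C1-C3 are about equally far along at the transition state of the ethyl member. Setting the pair side by side, the two members are about the same in the C1-C3 distance, the mean share of their change in bond order that the two forming bonds have made and the synchronicity, all at the transition state. On the place of the saddle point along the path, the transition state is early in both members.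

Let us move to the far end of the path, where the ring stands closed. There the reaction energy in electronic energy between the separate, relaxed molecules of the two sides at ωB97M-V/def2-TZVP//B3LYP-D3(BJ)/def2-SVP in the gas phase for the ethyl member, -90.7 kcal/mol, is higher than that for the hydroxymethyl member, -92.5 kcal/mol. We finish by going back to the barriers, this time on the other energies we have: the barrier in electronic energy above the separated molecules at B3LYP-D3(BJ)/def2-SVP in the gas phase for the ethyl member, -1.4 kcal/mol, is higher than that for the hydroxymethyl member, -4.2 kcal/mol.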